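The bonds to make and break can be read off the labels of `CS[CH:7]=[CH2:3].C[C:2](=[O:8])[O:6][OH:9]>>CS[C@@H:7]1[CH2:3][O:9]1.C[C:2]([OH:8])=[O:6]`: C3-O9, C7-O9 and H9-O8 form, while O9-H9 and O9-O6 break. As drawn, from left to right, this step is an epoxidation of an alkene by a peracid (the Prilezhaev reaction). The alkene is `[CH2:3]=[CH:7]SC`, methyl vinyl sulfide. Its double bond joins C7 and C3. C7 carries one hydrogen and the sulfur of the methylthio group, and C3 is a methylene end with two hydrogens. The peracid is `C[C:2](=[O:8])[O:6][OH:9]`, peracetic acid. Its methyl group stands on the carbonyl carbon C2, which carries O8 as its carbonyl oxygen and O6 as its single-bonded oxygen. O6 is joined to O9, and O9 carries H9, the one hydrogen on oxygen in this molecule. O9 is the atom handed over: it leaves O6 and ends up on both alkene carbons. H9 moves within the peracid, from O9 to O8. Three bonds change order as drawn. C3-C7 drops to a single bond. C2-O8 drops to a single bond, and O6-C2 rises to a double bond. The products are the epoxide `CS[C@@H:7]1[CH2:3][O:9]1` and acetic acid, `C[C:2](=[O:6])[OH:8]`. New in the epoxide is a three-membered ring of C7, C3 and O9, and C7 now bears four different groups: the ring oxygen, the ring methylene, the methylthio group and a hydrogen. New in the acetic acid is the hydroxyl group on C2, made of O8 and H9, with O6 as the carbonyl oxygen. Electronic energies in the gas phase, barriers from the separated molecules; both levels on geometries from B3LYP-D3(BJ)/def2-SVP. This step's barrier reads 9.4 kcal/mol at B3LYP-D3(BJ)/def2-SVP and 22.7 kcal/mol at ωB97M-V/def2-TZVP, a move by +13.3 kcal/mol. That move has a median of +12.4 kcal/mol in its class (149 steps computed alike) and runs from +10.9 kcal/mol to +13.4 kcal/mol in eight of ten: this step lies inside that span. For a next step of this class computed alike: add the class's median to the barrier at B3LYP-D3(BJ)/def2-SVP and allow for 1.5 kcal/mol: so near the sum came to the barrier at ωB97M-V/def2-TZVP in eight of ten or more of these steps. This step's own sum, 21.8 kcal/mol, misses its barrier at ωB97M-V/def2-TZVP by 0.9 kcal/mol: within the allowance.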